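`N#C[c:2]1[cH:8][cH:9]o[cH:3]1.O=C(C(F)(F)F)[CH:7]=[CH2:5]`

Student: How much does the barrier of this cycloaddition depend on the level at which its energy is evaluated?

Tutor: Begin with the bonds. C9-C5 forms and C3-C7 forms; these are the two new bonds between the furan `N#C[c:2]1[cH:8][cH:9]o[cH:3]1` and the enone `O=C(C(F)(F)F)[CH:7]=[CH2:5]`. In the furan, C9 and C3 are the two ring carbons beside the oxygen, and C2 carries the cyano group. In the enone, C5 is the methylene end and C7 carries the trifluoroacetyl group. As the new bonds close, C9-C8 drops to a single bond, C2-C3 drops to a single bond, and C5-C7 drops to a single bond, while C8-C2 rises to a double bond. The outcome is the oxygen-bridged bicycle `N#C[C:2]1=[CH:8][C@@H:9]2O[C@H:3]1[C@@H:7](C(=O)C(F)(F)F)[CH2:5]2`. At the saddle point the reacting atoms form a ring of six atoms, the approach is exo, and the enone is s-cis.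

The saddle point and the minima on both sides were optimised at B3LYP-D3(BJ)/def2-SVP in the gas phase; every other level is a single point on those structures. How high is the barrier at each level? How do the reaction energies come out? By how much does each level differ from the geometry's own?

A convention comes before any energy: energies are given in electronic energy at B3LYP-D3(BJ)/def2-SVP in the gas phase, unless something else is named, and a barrier is counted from the separated molecules. For the climb to the saddle point, the barrier in electronic energy above the separated molecules in the gas phase, always with the saddle point and the minima on both sides as optimised at B3LYP-D3(BJ)/def2-SVP, comes to 12.5 kcal/mol at B3LYP-D3(BJ)/def2-SVP, 16.5 kcal/mol at B3LYP-D3(BJ)/def2-TZVP, 14.8 kcal/mol at M06-2X/6-311+G(d,p), 13.6 kcal/mol at M06-2X/6-31G(d), 17.3 kcal/mol at ωB97M-V/def2-TZVP and 16.9 kcal/mol at ωB97X-D/6-311+G(d,p).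

Now the reaction energies. The geometry's own level yields a reaction energy in electronic energy between the separate, relaxed molecules of the two sides at B3LYP-D3(BJ)/def2-SVP in the gas phase that comes to -10.2 kcal/mol. With the other basis set on the same functional there is a reaction energy in electronic energy between the separate, relaxed molecules of the two sides at B3LYP-D3(BJ)/def2-TZVP//B3LYP-D3(BJ)/def2-SVP in the gas phase that comes to -5.0 kcal/mol. Next stands a reaction energy in electronic energy between the separate, relaxed molecules of the two sides at M06-2X/6-311+G(d,p)//B3LYP-D3(BJ)/def2-SVP in the gas phase that comes to -13.0 kcal/mol, and beside it a reaction energy in electronic energy between the separate, relaxed molecules of the two sides at M06-2X/6-31G(d)//B3LYP-D3(BJ)/def2-SVP in the gas phase that comes to -15.9 kcal/mol. The two remaining single points return a reaction energy in electronic energy between the separate, relaxed molecules of the two sides at ωB97M-V/def2-TZVP//B3LYP-D3(BJ)/def2-SVP in the gas phase that comes to -13.5 kcal/mol and a reaction energy in electronic energy between the separate, relaxed molecules of the two sides at ωB97X-D/6-311+G(d,p)//B3LYP-D3(BJ)/def2-SVP in the gas phase that comes to -13.6 kcal/mol.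

Then the shifts of the barrier, in the same order of levels. Set against B3LYP-D3(BJ)/def2-SVP, B3LYP-D3(BJ)/def2-TZVP//B3LYP-D3(BJ)/def2-SVP raises the barrier, counted from the separated molecules, by 4.0 kcal/mol, both in electronic energy in the gas phase. Set against B3LYP-D3(BJ)/def2-SVP, M06-2X/6-311+G(d,p)//B3LYP-D3(BJ)/def2-SVP raises the barrier, counted from the separated molecules, by 2.4 kcal/mol, both in electronic energy in the gas phase. Set against B3LYP-D3(BJ)/def2-SVP, M06-2X/6-31G(d)//B3LYP-D3(BJ)/def2-SVP raises the barrier, counted from the separated molecules, by 1.1 kcal/mol, both in electronic energy in the gas phase. Set against B3LYP-D3(BJ)/def2-SVP, ωB97M-V/def2-TZVP//B3LYP-D3(BJ)/def2-SVP raises the barrier, counted from the separated molecules, by 4.8 kcal/mol, both in electronic energy in the gas phase. Set against B3LYP-D3(BJ)/def2-SVP, ωB97X-D/6-311+G(d,p)//B3LYP-D3(BJ)/def2-SVP raises the barrier, counted from the separated molecules, by 4.4 kcal/mol, both in electronic energy in the gas phase.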